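Put these two structures side by side, as the forecaster did: `C[C:9]1(C)[S:4][CH:1]=[CH:5][CH:6]=[C:7]1c1cccnc1>>C[C:9](C)=[C:7](c1cccnc1)/[CH:6]=[CH:5]\[CH:1]=[S:4]`. What catches the eye at once? The forecaster reasoned that a thiocarbonyl has a weak pi bond compared with a carbonyl. It concluded that the open chain should lie above the ring. It concluded that the barrier must carry at least that cost.

Before you go on with that thought, read the drawing with me. The step drawn here, read from left to right, is a six-electron ring opening of a 2H-thiopyran, in which the bond from sulfur to the saturated ring carbon breaks, to an open-chain thiocarbonyl compound with a cis middle double bond. The molecule on the left holds a ring of six atoms, and one of them is sulfur. C9 carries two methyl groups. C7 carries a pyridine ring. Take a pencil and follow the bonds around the ring. S4-C9 breaks. S4-C1 rises to a double bond. C9-C7 rises to a double bond. C6-C5 rises to a double bond. C7-C6 drops to a single bond. C5-C1 drops to a single bond. On the right you now have an open chain that ends in a carbon-sulfur double bond. C9 still bears both methyl groups, and C7 still bears the pyridine ring.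

What about those substituents? The forecaster argued that the two methyl groups on C9 should make the breaking bond somewhat weaker. It argued that they should also stabilise the developing double bond between C7 and C9. It reasoned that the pyridine ring on C7 should lend some delocalization to the transition state. It expected both features to favour opening and to partly offset the weak thiocarbonyl. The forecaster inferred a definite figure for the barrier from that balance.

And the geometry? The forecaster inferred a distance for S4-C9 at the transition state by stretching its ground-state length by a fixed factor. It expected the transition state to be central despite the cost of the opening, since the changes in bond order should be spread over the whole ring.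

Now walk along the computed path with me. How many stages do you meet? The path has a single stage. Its saddle point carries a single imaginary frequency of 215i cm-1.

What of the breaking bond? The optimised structures have S4-C9 at 1.87 Å at the reactant end of the path and S4-C9 at 2.66 Å at the transition state. On that distance, the forecast of 2.35 Å for S4-C9 is 0.31 Å shorter than the calculated value.

Next, the bonds around the ring. By bond order is meant the Wiberg bond order in the IAO basis, by charge the IAO charge, at B3LYP-D3(BJ)/def2-SVP. The saddle point has S4-C9 with a bond order of 0.27 at the transition state. The bonds headed for double bonds appear as S4-C1 with a bond order of 1.57, C9-C7 with a bond order of 1.42 and C6-C5 with a bond order of 1.47. The bonds headed for single bonds appear as C7-C6 with a bond order of 1.30 and C5-C1 with a bond order of 1.35. How far has the breaking bond come? S4-C9 has made 74% of its change in bond order. As for the look of the saddle point, the blind forecast that the transition state would be central does not hold: the transition state is late.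

Now look at the two ends of the breaking bond. The sulfur end shows 0.17 e on S4 at the reactant end of the path and -0.06 e on S4 at the transition state. The carbon end shows -0.01 e on C9 at the reactant end of the path and 0.12 e on C9 at the transition state.

That leaves the energies. What does the opening cost, and how high is the pass? Unless the sentence names something else, read every energy as free energy (low modes after Grimme, 1 atm) at ωB97M-V/def2-TZVP on geometries from B3LYP-D3(BJ)/def2-SVP in the gas phase and every barrier as measured from the minimum at the reactant end of the path. Between ring and chain, the calculation gives a reaction energy that comes to 21.0 kcal/mol between the minima at the two ends of the path, in free energy (low modes after Grimme, 1 atm) at ωB97M-V/def2-TZVP//B3LYP-D3(BJ)/def2-SVP in the gas phase.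

Does a surrounding medium move the barrier? At B3LYP-D3(BJ)/def2-SVP, in electronic energy, the SMD (solvation model based on density) continuum model of acetonitrile in place of the gas phase moves the barrier, counted from the reactant at its lowest located minimum, by 0.5 kcal/mol: the two values count as about the same. At B3LYP-D3(BJ)/def2-SVP, in electronic energy, the SMD (solvation model based on density) continuum model of toluene in place of the gas phase moves the barrier, counted from the reactant at its lowest located minimum, by 0.5 kcal/mol: the two values count as about the same.

Last comes the barrier itself, level by level. The barrier in free energy (low modes after Grimme, 1 atm) above the minimum at the reactant end of the path in the gas phase, always with the saddle point and the minima on both sides as optimised at B3LYP-D3(BJ)/def2-SVP, comes to 21.1 kcal/mol at B3LYP-D3(BJ)/def2-SVP, 20.0 kcal/mol at B3LYP/6-31G(d), 26.8 kcal/mol at ωB97X-D/6-311+G(d,p), 27.2 kcal/mol at ωB97X-D/def2-SVP and 29.1 kcal/mol at ωB97M-V/def2-TZVP. The blind forecast of 29.0 kcal/mol for the barrier in free energy (low modes after Grimme, 1 atm) above the minimum at the reactant end of the path at ωB97M-V/def2-TZVP//B3LYP-D3(BJ)/def2-SVP in the gas phase lies 0.1 kcal/mol under the calculated value and counts as a hit.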